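Read as drawn, `C/[C:1](C1CC1)=[S+:8]\[O-:2]` has a carbon, C1, that bears a methyl group and a cyclopropyl group and is double-bonded to S8. S8 carries a formal positive charge and holds O2, which carries a formal negative charge. The partner, `FC(F)(F)[C:3]#[CH:9]`, is an alkyne in which C3 bears the trifluoromethyl group and C9 bears only hydrogen. The two ends of the alkyne differ, and C1 and O2 must each find one of them, which leaves two ways of pairing the atoms.

One pairing is the substituted carbon at oxygen path, `C/[C:1](C1CC1)=[S+:8]\[O-:2].FC(F)(F)[C:3]#[CH:9]>>C[C@:1]1(C2CC2)[S:8][O:2][C:3](C(F)(F)F)=[CH:9]1`. Here C1-C9 forms and O2-C3 forms, and the name records that C3, the substituted alkyne carbon, ends up on O2. The other pairing is the substituted carbon at carbon path, `C/[C:1](C1CC1)=[S+:8]\[O-:2].FC(F)(F)[C:3]#[CH:9]>>C[C@@:1]1(C2CC2)[S:8][O:2][CH:9]=[C:3]1C(F)(F)F`. Here C1-C3 forms and O2-C9 forms, and C3 ends up on C1. On either path C1-S8 drops to a single bond, and the triple bond C3-C9 becomes the double bond of the ring. Two bonds form on each path, and each product is a five-membered ring holding C1, S8, O2, C3 and C9. The products, `C[C@@:1]1(C2CC2)[CH:9]=[C:3](C(F)(F)F)[O:2][S:8]1` and `C[C@@:1]1(C2CC2)[S:8][O:2][CH:9]=[C:3]1C(F)(F)F`, differ in where the trifluoromethyl group stands: beside O2 in the one, beside C1 in the other.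

From the structures one would expect the two ends of the alkyne to behave differently. The forecaster reasoned that pairing C1 with C3 would gather too many groups around one forming bond. It reasoned that sending the small oxygen O2 to C3 would relieve that contact. The forecaster thought that the trifluoromethyl group would make C9 the more electrophilic end of the alkyne. It argued that C1 should be the nucleophilic terminus that attacks C9, a premise that is probably mistaken, since the nucleophilic end of such a sulfine is usually taken to be the oxygen. On the forecaster's premise, negative character on C3 should then sit beside the trifluoromethyl group and draw help from it. On the same premise, the reverse pairing would leave that charge on C9 with no such help. The forecaster expected that the path forming C1-C9 and O2-C3 would have the lower barrier, and that a clear gap would separate the two paths.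

Barriers are counted from the separated molecules; unless something else is named they are given in electronic energy, in the gas phase, at ωB97M-V/def2-TZVP//B3LYP-D3(BJ)/def2-SVP. The blind forecast that the substituted carbon at oxygen path would have the lower barrier does not hold: the barrier in electronic energy above the separated molecules at ωB97M-V/def2-TZVP//B3LYP-D3(BJ)/def2-SVP in the gas phase on the substituted carbon at carbon path, 18.2 kcal/mol, is lower than that on the substituted carbon at oxygen path, 20.8 kcal/mol. On the separation between the two paths, the blind forecast of 3.0 kcal/mol for the gap by which the substituted carbon at oxygen path would lie below the other, both barriers taken in electronic energy above the separated molecules at ωB97M-V/def2-TZVP//B3LYP-D3(BJ)/def2-SVP in the gas phase, came out 5.6 kcal/mol too large.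

The substituted carbon at carbon path is favoured over the substituted carbon at oxygen path, of the paths computed: the barrier in electronic energy above the separated molecules at ωB97M-V/def2-TZVP//B3LYP-D3(BJ)/def2-SVP in the gas phase of the substituted carbon at oxygen path lies 2.6 kcal/mol above that of the substituted carbon at carbon path.

What do the two saddle points look like? In each transition state the reacting atoms form a ring of five atoms. The bond orders are of Wiberg's kind, in the IAO basis, at B3LYP-D3(BJ)/def2-SVP. Start with the pairing of C1 with C3. C1-C3 has made 23% of its change in bond order at the transition state of the substituted carbon at carbon path, and O2-C9 has made 33% of its change in bond order. Turning to the pairing of C1 with C9, C1-C9 has made 30% of its change in bond order at the transition state of the substituted carbon at oxygen path, and O2-C3 has made 29% of its change in bond order.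

Set side by side, the mean share of their change in bond order that the two forming bonds have made at the transition state of the substituted carbon at carbon path, 28%, and that at the transition state of the substituted carbon at oxygen path, 30%, are about the same. As for synchronicity, the synchronicity at the transition state of the substituted carbon at carbon path, 0.83, is smaller than that at the transition state of the substituted carbon at oxygen path, 0.97. On the position along the path, the transition state is early in both paths.

Two comparisons remain, one on the products and one on the geometries. For the two five-membered rings, the reaction energy in electronic energy between the separate, relaxed molecules of the two sides at ωB97M-V/def2-TZVP//B3LYP-D3(BJ)/def2-SVP in the gas phase on the substituted carbon at oxygen path, -53.6 kcal/mol, is higher than that on the substituted carbon at carbon path, -56.7 kcal/mol. The geometries carry barriers of their own as well: the barrier in electronic energy above the separated molecules at B3LYP-D3(BJ)/def2-SVP in the gas phase on the substituted carbon at carbon path, 7.3 kcal/mol, is lower than that on the substituted carbon at oxygen path, 11.5 kcal/mol.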